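`CC(C)c1ccc(/[N:4]=[CH:5]/[C:1](C)=[N+:9]=[N-:8])cc1`

Which of the bonds N4-N8, N4-C5 and C5-C1 have to be made or broken in `CC(C)c1ccc(/[N:4]=[CH:5]/[C:1](C)=[N+:9]=[N-:8])cc1>>CC(C)c1ccc(-[n:4]2[cH:5][c:1](C)[n:9][n:8]2)cc1`?

The step drawn here, read from left to right, is a ring closure of an alpha-diazoimine to a 1,2,3-triazole.

What stands on the left? The molecule `C[C:1](/[CH:5]=[N:4]/c1ccc(C(C)C)cc1)=[N+:9]=[N-:8]` is an open chain with two functions side by side. Its diazo group consists of the carbon C1, the central nitrogen N9 with a formal plus charge, and the terminal nitrogen N8 with a formal minus charge. Its imine consists of the carbon C5 and the nitrogen N4, joined by a double bond.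

What stands on the right? The molecule `Cc1cn(-c2ccc(C(C)C)cc2)nn1` is a triazole ring with an aryl group on one nitrogen and a methyl group on one carbon. The ring has five atoms, three of them nitrogen and two of them carbon.

Which bond is new? Read along the chain, the atoms run N4, C5, C1, N9, N8, so the two ends of that stretch are the atoms that join. N4-N8 forms, and this one new bond closes the ring. No bond breaks.

What happens to the bonds next to it? In the product as drawn, N4-C5 and C1-N9 drop to single bonds and C5-C1 rises to a double bond. The formal charges on N9 and N8 are gone.

What sits at the reacting atoms? N4 bears the para-isopropylphenyl group, C1 a methyl group and C5 a hydrogen. N9 and N8 bear no substituent.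

For both reaction energies the reactant side's energy is taken off the product side's: a difference between the minima at the two ends of the path; a single level serves throughout, B3LYP-D3(BJ)/def2-SVP in the gas phase, for geometries and harmonic frequencies too; throughout this class one molecule becomes another. The electronic reaction energy of this step, -21.5 kcal/mol, becomes -19.4 kcal/mol with zero-point energy: the correction amounts to +2.1 kcal/mol. With the count of molecules unchanged no vibration is won from free motion or lost to it; each vibration holds zero-point energy even at absolute zero, and the correction comes from how stiff the vibrations are on either side. Over all 550 computed steps in which one molecule becomes another, whatever their class, none larger than 23 non-hydrogen atoms, +0.3 kcal/mol is the median correction, and from -1.0 kcal/mol to +2.1 kcal/mol lie four in five; so a step of no known class is estimated by its electronic reaction energy unchanged, with 1.8 kcal/mol as the margin. Narrowed to this class (38 counted steps) the median correction is +2.0 kcal/mol and four in five fall between +2.0 kcal/mol and +2.2 kcal/mol; this step lies inside that range. The finer rule puts the reaction energy with zero-point energy of a further step of the class at its electronic reaction energy plus 2.0 kcal/mol, margin 0.2 kcal/mol (how far that range reaches from its median); such a margin covers the correction alone and says nothing of how accurate either reaction energy is. Worked on this step, the rule by the count of molecules keeps -21.5 kcal/mol; computed: -19.4 kcal/mol; 2.1 kcal/mol apart, outside the count's margin of 1.8 kcal/mol. The class's rule yields -21.5 kcal/mol plus 2.0 kcal/mol, that is -19.5 kcal/mol, and leaves 0.1 kcal/mol to the computed -19.4 kcal/mol: inside the class's margin of 0.2 kcal/mol; of the two the class's rule lands nearer.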